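How far can the median of a class stand in for one of its members? Let us take one reaction and see.

Look at the reactant `O=[CH:5][NH:2]N[CH:4]=[O:8]`. You see a chain: two nitrogen atoms joined to one another, a formyl group on either one. N2 bears the formyl carbon C5; the other nitrogen bears C4, which is doubly bonded to O8. Now look at the product `O=[CH:5][O:8][CH:4]1N[NH:2]1`. What has happened? N2-C4 forms, so a ring of three atoms closes: C4, N2 and the second nitrogen. C5-O8 forms and N2-C5 breaks, so the formyl group has left N2 and now hangs on O8. C4-O8 drops to a single bond. At the saddle point the reacting atoms N2, C4, O8 and C5 make a ring of four atoms.

Which other reactions belong beside this one?

The class is defined by the bonds that form, break and change their bond order (N2-C4 and C5-O8 form, N2-C5 breaks, and C4-O8 changes its bond order), by one reactant molecule and by the RGD1 data set, computed anew at B3LYP-D3(BJ)/def2-SVP; nothing else is shared by rule. The numbers of the class are counted over the 33 reactions of this class from the RGD1 data set that we have computed anew, each with a path of our own that joins its two ends.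

Before you hear an energy you need the convention: barriers are counted from the minimum at the reactant end of the path; unless something else is named they are given in electronic energy, in the gas phase, at ωB97M-V/def2-TZVP//B3LYP-D3(BJ)/def2-SVP. With that settled, what does the class offer you as an anchor? The collected calculations yield a median barrier of the class of 67.8 kcal/mol in electronic energy above the minimum at the reactant end of the path. Keep in mind what that number is: a median, and a median is a statement about the collection.

Now to the estimate for our own reaction. What does the card say when our reaction is taken out? Here the class card's estimate of 68.0 kcal/mol for the barrier in electronic energy above the minimum at the reactant end of the path at ωB97M-V/def2-TZVP//B3LYP-D3(BJ)/def2-SVP in the gas phase, made without this reaction, came out 0.2 kcal/mol too high. And how does this way of estimating do across the class? You find a mean absolute error of 6.2 kcal/mol for the card's own estimate of the barrier in electronic energy (the median of the other members), each member left out in turn, and for 15% of the members the left-out estimate lies within two kcal/mol of the calculated barrier.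

Only now do we turn to the case's own energies. For this reaction the calculation finds a barrier of 67.8 kcal/mol in electronic energy above the minimum at the reactant end of the path at ωB97M-V/def2-TZVP//B3LYP-D3(BJ)/def2-SVP in the gas phase. Where does the path end? The two ends are separated by a reaction energy of 32.7 kcal/mol in electronic energy between the minima at the two ends of the path at ωB97M-V/def2-TZVP//B3LYP-D3(BJ)/def2-SVP in the gas phase.

The lengths remain. What do the saddle points of the class look like? They show a median N2-C4 length of 1.49 Å at the transition states of the class and a median N2-C5 length of 1.72 Å. Can the card estimate the lengths of our reaction in the same way as its barrier? For the ring-closing bond, the class card's estimate of 1.49 Å for N2-C4 at the transition state, made without this reaction, came out exactly right. For the bond that carries the formyl group to oxygen, the class card's estimate of 1.81 Å for C5-O8 at the transition state, made without this reaction, came out 0.02 Å too short. For the bond that is given up, the class card's estimate of 1.73 Å for N2-C5 at the transition state, made without this reaction, came out 0.03 Å too long. And the optimised saddle point of this reaction itself has N2-C4 at 1.49 Å and C5-O8 at 1.83 Å and N2-C5 at 1.70 Å at the transition state.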